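`C[n:4]1[n:9][n:7][c:8](-c2ccccc2-c2ccccc2)[n:5]1>>C[N-:4][N+:5]#[C:8]c1ccccc1-c1ccccc1.[N:9]#[N:7]`

`C[n:4]1[n:9][n:7][c:8](-c2ccccc2C2CC2)[n:5]1>>C[N-:4][N+:5]#[C:8]c1ccccc1C1CC1.[N:9]#[N:7]`

Each of the two reactions drawn here, read from left to right, is a loss of dinitrogen from a 2-substituted tetrazole to a nitrile imine.

Start with what stays the same in the phenyl member and the cyclopropyl member. Each molecule is built on a five-membered tetrazole ring of four nitrogens and one carbon, with a methyl group on one ring nitrogen and a benzene ring on the ring carbon. The methyl group stands on N4 and the benzene ring on C8. Going round the ring, the atoms run N4, N9, N7, C8, N5, and from N5 back to N4.

Both reactions break the same two ring bonds, C8-N7 and N4-N9, and no new bond forms between atoms that were apart. This opens the ring and frees N9 and N7 as a pair, which end up as dinitrogen, joined by a triple bond. The other product is the nitrile imine: N4 carries the methyl group and a negative charge, N5 carries a positive charge, and C8-N5 is drawn as a triple bond.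

The one change between the two reactions is a group on the benzene ring, on the ring carbon next to the one joined to C8. It is a second phenyl ring in the phenyl member and a cyclopropyl ring in the cyclopropyl member. This group stands on no atom that loses a bond and on no neighbour of such an atom. Between it and C8 lie two carbons of the benzene ring. It passes unaltered into the nitrile imine.

The barriers are given at B3LYP-D3(BJ)/def2-SVP, in the gas phase, all of them; no structure is optimised anew for the other kind of energy: geometries and harmonic frequencies are those of B3LYP-D3(BJ)/def2-SVP; two barriers that lie 1.0 kcal/mol or less apart count as too close to call; the two barriers have the same kind of zero: the reactant at its lowest located minimum; the free energies are for 298.15 K, each molecule taken as an ideal gas at 1 atm.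

In electronic energy the calculation gives 41.6 kcal/mol for the phenyl member and 42.8 kcal/mol for the cyclopropyl member; the phenyl member's is the lower by 1.2 kcal/mol.

In free energy, the phenyl member has a barrier of 36.9 kcal/mol and the cyclopropyl member one of 37.9 kcal/mol; with 1.0 kcal/mol between the two, the barriers are too close to call.

The phenyl member's barrier moves by -4.7 kcal/mol from electronic energy to free energy, the cyclopropyl member's by -4.9 kcal/mol; the cyclopropyl member's barrier less the phenyl member's makes a gap of +1.2 kcal/mol before the change and of +1.0 kcal/mol after, a move of 0.2 kcal/mol.

With 46 pairs of 46 reactions of this class counted, the median size of a barrier's move is 4.7 kcal/mol, that of a gap's move 0.2 kcal/mol; 0.6 kcal/mol or less is the move of eight gaps in ten; where the gap is called in electronic energy, in 30 pairs, the order holds in free energy in 25, turns in none and is too close to call in 5; this pair is one of those counted.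

Should a further pair of this class come up, the gap in free energy is estimated as the gap in electronic energy, plus or minus 0.6 kcal/mol in eight cases of ten; against a gap's 0.2 kcal/mol, a barrier's own median move is 4.7 kcal/mol: twice as much or more; these numbers are on the change of the kind of energy alone, not on how true the harmonic treatment is.

The gap of this pair moves by 0.2 kcal/mol, which lies within the 0.6 kcal/mol that covers eight cases of ten; the pair's order, called in electronic energy, comes too close to call in free energy.

How often such an estimate holds was counted on some computed cases of the class; for further cases it may hold less often.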